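The forecaster could see the drawn structures, the bonds that change, the level and the medium. Every number of the calculation stayed hidden. The reaction as drawn is `COC(=O)[C:6](/[CH:3]=[N:2]/C(C)(C)C)=[N+:1]=[N-:9]>>COC(=O)[c:6]1[cH:3][n:2](C(C)(C)C)[n:9][n:1]1`. As drawn, from left to right, this step is a ring closure of an alpha-diazoimine to a 1,2,3-triazole.

The structures can be read atom by atom. In the reactant, C6 carries the ester group and the diazo unit. Within that unit N1 is bonded to C6, and N9 is the terminal atom. The formal charges stand here, positive on N1 and negative on N9. C6 is also bonded to C3, and C3 is joined by a double bond to N2, which carries the tert-butyl group. The drawn product has a ring of five atoms. Its ring runs through C6, C3, N2, N9 and N1 and back to C6. N2-N9 is the one bond that forms as drawn, and it closes the ring. With the ring in its Kekulé form, three further bonds change in order: C3-C6, N2-C3 and N1-C6. N1-N9 is then double on both sides, and changes only in its computed order.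

The forecaster reasoned that N2 would use its lone pair to bond to N9. The forecaster assumed that the chain would need the conformation in which this lone pair points at N9, and that the drawn imine geometry would already provide it. The forecaster expected the ester group on C6 to spread the negative charge of the diazo carbon; that should make the reactant somewhat more stable and should raise the barrier a little. The forecaster concluded that the barrier should be low enough to cross readily at moderate temperature but not negligible. The forecaster reasoned that the closure would gain a new bond and an aromatic ring at a small cost in diazo stabilisation, so the step should be strongly downhill. The forecaster inferred that so strongly downhill a step should pass through an early transition state. The forecaster expected N2 and N9 to stand well separated at that point. Much of the ring closure should then lie beyond the saddle point.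

The calculation locates a saddle point with a single imaginary frequency of 148i cm-1. How close do the two nitrogen atoms of the new bond stand there? The optimised structure has an N2-N9 distance of 2.31 Å at the transition state. The forecast of 2.15 Å for N2-N9 came out 0.16 Å too short. The path ends with an N2-N9 distance of 1.35 Å at the product end of the path.

The next question concerns four of the ring's bonds. By bond order is meant the Wiberg bond order in the IAO basis, by charge the IAO charge, at B3LYP-D3(BJ)/def2-SVP. Along the forming ring, the saddle point carries a bond order of 0.29 for N2-N9 at the transition state, a bond order of 1.12 for C3-C6 and a bond order of 1.80 for N2-C3. The diazo unit carries a bond order of 2.26 for N1-N9. N2-N9 stands at 20% of its change in bond order. The blind forecast that the transition state would be early holds: this is an early transition state.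

The two atoms of the new bond can also be followed by their charges. N2 has a charge of -0.31 e on N2 at the reactant end of the path and a charge of -0.26 e on N2 at the transition state. N9 has a charge of -0.04 e on N9 at the reactant end of the path and a charge of -0.03 e on N9 at the transition state.

Energies come next. Energies are given in electronic energy at M06-2X/def2-TZVP//B3LYP-D3(BJ)/def2-SVP in the gas phase, unless something else is named, and a barrier is counted from the reactant at its lowest located minimum. For the whole step, the computed value is a -21.1 kcal/mol reaction energy in electronic energy between the separate, relaxed molecules of the two sides at M06-2X/def2-TZVP//B3LYP-D3(BJ)/def2-SVP in the gas phase.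

The remaining questions concern the barrier. Going from the gas phase to a conductor-like polarizable continuum model of toluene at B3LYP-D3(BJ)/def2-SVP, in electronic energy, moves the barrier, counted from the reactant at its lowest located minimum, by 0.1 kcal/mol, which counts as about the same. Going from the gas phase to the SMD (solvation model based on density) continuum model of toluene at B3LYP-D3(BJ)/def2-SVP, in electronic energy, moves the barrier, counted from the reactant at its lowest located minimum, by 0.7 kcal/mol, which counts as about the same. Going from the gas phase to a conductor-like polarizable continuum model of acetonitrile at B3LYP-D3(BJ)/def2-SVP, in electronic energy, moves the barrier, counted from the reactant at its lowest located minimum, by 0.2 kcal/mol, which counts as about the same. Going from the gas phase to the SMD (solvation model based on density) continuum model of acetonitrile at B3LYP-D3(BJ)/def2-SVP, in electronic energy, moves the barrier, counted from the reactant at its lowest located minimum, by 0.7 kcal/mol, which counts as about the same.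

The height of the barrier remains. With the saddle point and the minima on both sides kept as optimised at B3LYP-D3(BJ)/def2-SVP, the barrier in electronic energy above the reactant at its lowest located minimum in the gas phase comes to 6.0 kcal/mol at B3LYP-D3(BJ)/def2-SVP, 5.4 kcal/mol at B3LYP-D3(BJ)/6-31G(d), 8.4 kcal/mol at ωB97M-V/def2-TZVP, 8.3 kcal/mol at ωB97X-D/6-311+G(d,p) and 10.7 kcal/mol at M06-2X/def2-TZVP. The blind forecast of 14.0 kcal/mol for the barrier in electronic energy above the reactant at its lowest located minimum at M06-2X/def2-TZVP//B3LYP-D3(BJ)/def2-SVP in the gas phase came out 3.3 kcal/mol too high.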